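In `CC(C)/[CH:4]=[S+:8]/[O-:7].CC(=O)OC[C:3]#[C:2]C>>CC(=O)OC[C:3]1=[C:2](C)[O:7][S:8][C@@H:4]1C(C)C`, C4 of the sulfine carries an isopropyl group and one hydrogen, and its neighbour S8 bears O7. On the alkyne, C2 carries a methyl group, and C3 carries a methylene group that holds the acetate ester. Two bonds form, C4-C3 and O7-C2, and they close a five-membered ring of C3, C2, O7, S8 and C4 in the product. C4-S8, drawn double on the left, drops to a single bond; C3-C2 is drawn triple on the left and double in the ring. The step drawn here, read from left to right, is a 1,3-dipolar cycloaddition of a sulfine (a thiocarbonyl oxide) to an alkyne.

The saddle point and the minima on both sides were optimised at B3LYP-D3(BJ)/def2-SVP in the gas phase, and each further level here is a single point on those structures. At the saddle point the reacting atoms form a ring of five atoms. How high is the barrier at the level of the geometry, and what does the reaction energy come to there? How far do those numbers differ at the other levels, with the structures kept as they are?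

Energies are given in electronic energy at B3LYP-D3(BJ)/def2-SVP in the gas phase, unless something else is named, and a barrier is counted from the separated molecules. The calculation finds a 9.6 kcal/mol barrier in electronic energy above the separated molecules at B3LYP-D3(BJ)/def2-SVP in the gas phase. Beside it stands a reaction energy in electronic energy between the separate, relaxed molecules of the two sides at B3LYP-D3(BJ)/def2-SVP in the gas phase that comes to -71.1 kcal/mol.

The single points come in two groups: two levels that keep the basis set of the optimisation, then three that share another basis set. Take B3LYP/def2-SVP to begin with. The saddle point here has a 19.8 kcal/mol barrier in electronic energy above the separated molecules at B3LYP/def2-SVP//B3LYP-D3(BJ)/def2-SVP in the gas phase. For the two sides of the step there is a reaction energy in electronic energy between the separate, relaxed molecules of the two sides at B3LYP/def2-SVP//B3LYP-D3(BJ)/def2-SVP in the gas phase that comes to -58.6 kcal/mol. In electronic energy in the gas phase, the change from B3LYP-D3(BJ)/def2-SVP to B3LYP/def2-SVP//B3LYP-D3(BJ)/def2-SVP raises the barrier, counted from the separated molecules, by 10.3 kcal/mol.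

The second level in this basis set is ωB97X-D/def2-SVP. Its single points yield a 14.9 kcal/mol barrier in electronic energy above the separated molecules at ωB97X-D/def2-SVP//B3LYP-D3(BJ)/def2-SVP in the gas phase. The two sides of the step then give a reaction energy in electronic energy between the separate, relaxed molecules of the two sides at ωB97X-D/def2-SVP//B3LYP-D3(BJ)/def2-SVP in the gas phase that comes to -75.3 kcal/mol. In electronic energy in the gas phase, the change from B3LYP-D3(BJ)/def2-SVP to ωB97X-D/def2-SVP//B3LYP-D3(BJ)/def2-SVP raises the barrier, counted from the separated molecules, by 5.3 kcal/mol.

Among the three levels of the other basis set, PBE0-D3(BJ)/def2-TZVP is taken up next. Here the step has an 18.1 kcal/mol barrier in electronic energy above the separated molecules at PBE0-D3(BJ)/def2-TZVP//B3LYP-D3(BJ)/def2-SVP in the gas phase. The same single points supply a reaction energy in electronic energy between the separate, relaxed molecules of the two sides at PBE0-D3(BJ)/def2-TZVP//B3LYP-D3(BJ)/def2-SVP in the gas phase that comes to -58.4 kcal/mol. In electronic energy in the gas phase, the change from B3LYP-D3(BJ)/def2-SVP to PBE0-D3(BJ)/def2-TZVP//B3LYP-D3(BJ)/def2-SVP raises the barrier, counted from the separated molecules, by 8.5 kcal/mol.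

Then comes M06-2X/def2-TZVP. With it the step shows a 21.7 kcal/mol barrier in electronic energy above the separated molecules at M06-2X/def2-TZVP//B3LYP-D3(BJ)/def2-SVP in the gas phase. Its counterpart for the two sides is a reaction energy in electronic energy between the separate, relaxed molecules of the two sides at M06-2X/def2-TZVP//B3LYP-D3(BJ)/def2-SVP in the gas phase that comes to -56.5 kcal/mol. In electronic energy in the gas phase, the change from B3LYP-D3(BJ)/def2-SVP to M06-2X/def2-TZVP//B3LYP-D3(BJ)/def2-SVP raises the barrier, counted from the separated molecules, by 12.1 kcal/mol.

The remaining level is ωB97M-V/def2-TZVP. The step there has a 20.7 kcal/mol barrier in electronic energy above the separated molecules at ωB97M-V/def2-TZVP//B3LYP-D3(BJ)/def2-SVP in the gas phase. Paired with it is a reaction energy in electronic energy between the separate, relaxed molecules of the two sides at ωB97M-V/def2-TZVP//B3LYP-D3(BJ)/def2-SVP in the gas phase that comes to -57.7 kcal/mol. In electronic energy in the gas phase, the change from B3LYP-D3(BJ)/def2-SVP to ωB97M-V/def2-TZVP//B3LYP-D3(BJ)/def2-SVP raises the barrier, counted from the separated molecules, by 11.1 kcal/mol.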